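For the step `Cl[C:7]#[N+:1][N-:9]c1ccccc1.CC(=O)O[CH:4]=[CH2:6]>>CC(=O)O[C@@H:4]1[N:9](c2ccccc2)[N:1]=[C:7](Cl)[CH2:6]1`, how high is the barrier, how long are the two forming bonds at the transition state, and what does that transition state look like?

The forecaster had the drawn structures, the bonds that change, the level, the medium and the question asked. It had no number from the calculation: no energy, no length, no bond order. The step drawn here, read from left to right, is a 1,3-dipolar cycloaddition of a nitrile imine to an alkene. Partner A is `Cl[C:7]#[N+:1][N-:9]c1ccccc1`, which bears N1, C7 and N9, and partner B is `[CH2:6]=[CH:4]OC(C)=O`, which bears C4 and C6. In partner A, C7 carries the chlorine and a triple bond to N1, which bears the formal positive charge. N9 is joined to N1, bears the formal negative charge and carries the phenyl ring. In partner B, C4 bears the oxygen of the ester group and a double bond to C6, the methylene end. Two bonds form, C7-C6 and N9-C4, and a five-membered ring closes with C4, N9, N1, C7 and C6 in it. C6-C4 drops to a single bond, and C7-N1 is drawn as a double bond in the product.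

The forecaster reasoned that the step would trade two pi bonds for two new single bonds and release much energy. It concluded that the transition state should be early, with both new bonds still long. It reasoned that the oxygen on C4 would push electron density toward C6 and make C6 the nucleophilic end of the alkene. The forecaster thought that the chlorine and the positive neighbour would make C7 the electrophilic end of the dipole. It expected the phenyl-bearing N9 with its formal negative charge to be the nucleophilic end. The attack of C6 on C7 should therefore be the main interaction, and C7-C6 should be clearly shorter than N9-C4 at the transition state. The forecaster argued that C4 would be the less nucleophilic carbon and that N9-C4 would stay the long one. For the barrier the forecaster reasoned from the reactivity of the dipole and the vinyl ester. It expected the chlorine to lower the empty orbital of the dipole and help the main interaction, and it expected the phenyl group on N9 to add some cost against the ester. From these considerations the forecaster inferred one figure for the barrier, and it inferred one length for each forming bond.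

Now the calculation. The setting, unless another is named: electronic energy, ωB97M-V/def2-TZVP//B3LYP-D3(BJ)/def2-SVP, the gas phase, with a barrier measured from the complex of the two partners. For the overall step it gives a -74.2 kcal/mol reaction energy at ωB97M-V/def2-TZVP//B3LYP-D3(BJ)/def2-SVP in the gas phase, in electronic energy, between the minima at the two ends of the path. The path has a single stage. The geometry of the saddle point comes next. The optimised structure has a C7-C6 distance of 2.38 Å at the transition state. The forecast of 2.15 Å for C7-C6 turned out 0.23 Å too short. At the other end of the dipole, the nitrogen-carbon contact shows an N9-C4 distance of 2.61 Å. The forecast of 2.50 Å for N9-C4 turned out 0.11 Å too short, which counts as a hit. The closed ring then holds a C7-C6 distance of 1.51 Å at the product end of the path and an N9-C4 distance of 1.45 Å.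

By bond order is meant the Wiberg bond order in the IAO basis, by charge the IAO charge, at B3LYP-D3(BJ)/def2-SVP. How far the forming bonds have come is the next question. The saddle point holds a bond order of 0.21 for C7-C6 at the transition state and a bond order of 0.13 for N9-C4. Within the partners the same structure has a bond order of 2.02 for C7-N1, a bond order of 1.70 for C6-C4 and a bond order of 1.41 for N1-N9. C7-C6 has covered 20% of the way to its product bond order, and N9-C4 has covered 12% of the way to its product bond order. On average the two forming bonds stand at 16% of their change in bond order. The blind forecast that the transition state would be early holds: this is an early transition state.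

What does reaching this geometry cost each partner? The electronic distortion energy of partner B at B3LYP-D3(BJ)/def2-SVP in the gas phase, 1.7 kcal/mol, is smaller than that of partner A, 6.7 kcal/mol. The two partners then meet with an electronic interaction energy of -13.5 kcal/mol between the two distorted partners at the transition state at B3LYP-D3(BJ)/def2-SVP in the gas phase. As for the frontier orbitals, the gap from the HOMO of partner A to the LUMO of partner B at B3LYP-D3(BJ)/def2-SVP, 5.6 eV, is larger than the gap from the HOMO of partner B to the LUMO of partner A at B3LYP-D3(BJ)/def2-SVP, 4.6 eV.

The height of the barrier itself remains. On the geometries optimised at B3LYP-D3(BJ)/def2-SVP, the saddle point's and those of the minima on both sides, the barrier in electronic energy above the complex of the two partners in the gas phase comes to 3.4 kcal/mol at B3LYP-D3(BJ)/def2-SVP, 4.3 kcal/mol at B3LYP-D3(BJ)/def2-TZVP, 3.6 kcal/mol at PBE0-D3(BJ)/def2-TZVP, 7.0 kcal/mol at ωB97X-D/def2-TZVP and 6.4 kcal/mol at ωB97M-V/def2-TZVP. The blind forecast of 11.0 kcal/mol for the barrier in electronic energy above the complex of the two partners at ωB97M-V/def2-TZVP//B3LYP-D3(BJ)/def2-SVP in the gas phase turned out 4.6 kcal/mol too high.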